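In the reaction `COC[S-:5].C[S:2][S:9]c1ccc(F)cc1>>COC[S:5][S:9]c1ccc(F)cc1.C[S-:2]`, S5 bears the formal negative charge and is bonded to a methylene carbon, and that carbon also carries a methoxy group. S2 and S9 are joined to each other. S2 carries a methyl group, and S9 carries a phenyl ring with fluorine para to the sulfur. On the right-hand side of the arrow the S5-S9 bond forms, the S9-S2 bond breaks, and S2 bears the formal negative charge.

The step drawn here, read from left to right, is a thiol-disulfide exchange, in which a thiolate attacks one sulfur of a disulfide and the other sulfur leaves as a thiolate. This calculation treats one thiolate anion and one disulfide in a continuum model of the solvent, with no explicit solvent molecule and with no thiol or added base.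

How high is the climb to the saddle point between these two sides? One saddle point can carry several numbers, all correct. Which kind of energy is quoted, and from which starting point does the count run?

A first number needs a convention. Unless something else is named, an energy here is an electronic energy at ωB97M-V/def2-TZVP on geometries from B3LYP-D3(BJ)/ma-def2-SVP (with p functions on hydrogen) in a conductor-like polarizable continuum model of water and a barrier is counted from the separated molecules; the geometries were optimised in that medium too. The step then faces a barrier of 7.7 kcal/mol at ωB97M-V/def2-TZVP//B3LYP-D3(BJ)/ma-def2-SVP (with p functions on hydrogen) in a conductor-like polarizable continuum model of water, in electronic energy, above the separated molecules.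

Now the kinds of energy, one at a time, with the same zero kept. Zero-point energy comes in next, and the step has a barrier of 7.8 kcal/mol at ωB97M-V/def2-TZVP//B3LYP-D3(BJ)/ma-def2-SVP (with p functions on hydrogen) in a conductor-like polarizable continuum model of water, in electronic energy with zero-point energy, above the separated molecules. The barrier, counted from the separated molecules, moves by 0.1 kcal/mol when electronic energy with zero-point energy takes the place of electronic energy at B3LYP-D3(BJ)/ma-def2-SVP (with p functions on hydrogen) in a conductor-like polarizable continuum model of water: the two values count as about the same.

The enthalpy of activation is the difference in enthalpy between the transition state and the reactants, the heat taken up at constant pressure in reaching the transition state. For this saddle point the calculation places a barrier of 8.1 kcal/mol at ωB97M-V/def2-TZVP//B3LYP-D3(BJ)/ma-def2-SVP (with p functions on hydrogen) in a conductor-like polarizable continuum model of water, in enthalpy, above the separated molecules.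

Free energy is the next kind, and here the step faces a barrier of 19.3 kcal/mol at ωB97M-V/def2-TZVP//B3LYP-D3(BJ)/ma-def2-SVP (with p functions on hydrogen) in a conductor-like polarizable continuum model of water, in free energy (harmonic, 1 atm), above the separated molecules. The barrier, counted from the separated molecules, rises by 11.6 kcal/mol when free energy (harmonic, 1 atm) takes the place of electronic energy at B3LYP-D3(BJ)/ma-def2-SVP (with p functions on hydrogen) in a conductor-like polarizable continuum model of water.

What does the treatment of the low modes do to this value? The treatment after Grimme brings a barrier of 20.6 kcal/mol at ωB97M-V/def2-TZVP//B3LYP-D3(BJ)/ma-def2-SVP (with p functions on hydrogen) in a conductor-like polarizable continuum model of water, in free energy (low modes after Grimme, 1 atm), above the separated molecules.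

The standard state is the last choice among the kinds of energy. With the other standard state, the harmonic treatment brings a barrier of 17.4 kcal/mol at ωB97M-V/def2-TZVP//B3LYP-D3(BJ)/ma-def2-SVP (with p functions on hydrogen) in a conductor-like polarizable continuum model of water, in free energy (harmonic, 1 M), above the separated molecules. The treatment after Grimme then brings a barrier of 18.7 kcal/mol at ωB97M-V/def2-TZVP//B3LYP-D3(BJ)/ma-def2-SVP (with p functions on hydrogen) in a conductor-like polarizable continuum model of water, in free energy (low modes after Grimme, 1 M), above the separated molecules.

The count can also start somewhere else, at the complex that the two partners form. What do the numbers look like from this second zero? The step has a barrier of 11.8 kcal/mol at ωB97M-V/def2-TZVP//B3LYP-D3(BJ)/ma-def2-SVP (with p functions on hydrogen) in a conductor-like polarizable continuum model of water, in electronic energy, above the complex of the two partners. For the same saddle point the calculation also places a barrier of 12.3 kcal/mol at ωB97M-V/def2-TZVP//B3LYP-D3(BJ)/ma-def2-SVP (with p functions on hydrogen) in a conductor-like polarizable continuum model of water, in free energy (low modes after Grimme, 1 atm), above the complex of the two partners. With the other standard state the step has a barrier of 12.3 kcal/mol at ωB97M-V/def2-TZVP//B3LYP-D3(BJ)/ma-def2-SVP (with p functions on hydrogen) in a conductor-like polarizable continuum model of water, in free energy (low modes after Grimme, 1 M), above the complex of the two partners.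

How far apart do the two zeros lie? Counted from the complex of the two partners the barrier in electronic energy at B3LYP-D3(BJ)/ma-def2-SVP (with p functions on hydrogen) in a conductor-like polarizable continuum model of water is 3.9 kcal/mol higher than counted from the separated molecules. The depth of the complex is no sharp number here: in a double-zeta basis close partners borrow each other's basis functions, and that lowers both the complex and the transition state by a few kcal/mol against the separated molecules.

Where does the step lead? The step has a 2.9 kcal/mol reaction energy at ωB97M-V/def2-TZVP//B3LYP-D3(BJ)/ma-def2-SVP (with p functions on hydrogen) in a conductor-like polarizable continuum model of water, in electronic energy, between the minima at the two ends of the path. The path has a 1.4 kcal/mol reaction energy at B3LYP-D3(BJ)/ma-def2-SVP (with p functions on hydrogen) in a conductor-like polarizable continuum model of water, in electronic energy, between the minima at the two ends of the path.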